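Look at the groups on the reacting atoms, and read them from the reaction as drawn: `Clc1ccccc1[C@@:1]12[CH:7]=[CH:5][C@@H:4]([CH:9]=[CH:2]1)[CH2:6][CH2:8]2>>Clc1ccccc1-[c:1]1[cH:7][cH:5][cH:4][cH:9][cH:2]1.[CH2:6]=[CH2:8]`. The step drawn here, read from left to right, is a retro-Diels-Alder loss of an alkene from a bicyclooctadiene to an arene.

What does C1 carry? C1 is a bridgehead carbon with no hydrogen, and it bears a chlorophenyl group; the chlorine of that group stands on the ring carbon next to the one bonded to C1. And the other bridgehead? That is C4, which bears one hydrogen and no other group. You can count three bridges of two carbons each between C1 and C4. One bridge consists of C7 and C5, with a double bond between them, and C7 is the end bonded to C1. A second consists of C2 and C9, again with a double bond between them, and C2 is the end bonded to C1. The third consists of two methylene carbons joined by a single bond: C8 is bonded to C1, and C6 is bonded to C4.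

Which bonds have to go? Two bonds break, C1-C8 and C4-C6, and these are the two single bonds that tie the methylene bridge to the bridgeheads. No bond forms between atoms that were apart in the reactant. C1, C7, C5, C4, C9 and C2 already make up a six-membered ring on the left. Within that ring, C1-C7, C1-C2, C5-C4 and C4-C9, single as drawn, gain double-bond character, while C7-C5 and C9-C2, double as drawn, become ring bonds of the arene. C6-C8 rises to a double bond.

What is new on the right? You have an arene ring on those six atoms, with the chlorophenyl group on C1 and the hydrogen on C4, and you have ethene from C6 and C8.

B3LYP-D3(BJ)/def2-SVP, gas phase, for energies, geometries and harmonic frequencies alike; in this class one molecule passes through the saddle point, and both barriers count from the reactant at its lowest located minimum. Vibrations keep half a quantum each even at absolute zero: the zero-point energy; its change on the way to the saddle point goes into the barrier. A correction of -2.6 kcal/mol leads from 29.0 kcal/mol in electronic energy to 26.4 kcal/mol with zero-point energy. 113 reactions of the class are counted: their median correction is -2.7 kcal/mol, and four of five run from -3.0 kcal/mol to -2.5 kcal/mol. Taking 2.7 kcal/mol off the electronic barrier of each of these reactions gave the one with zero-point energy to within 0.3 kcal/mol in at least four cases in five: the margin to keep. 29.0 kcal/mol less 2.7 kcal/mol leaves 26.3 kcal/mol; computed: 26.4 kcal/mol; the gap, 0.1 kcal/mol, lies inside the margin.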